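What barrier does the step `COCCOCn1cc(C#N)c2[c:2]([O-:7])ncnc12.[CH3:1][Br:4]>>C(COCn1cc(c2[c:2](ncnc21)[O:7][CH3:1])C#N)OC.[Br-:4]` have, and how long are its two changing bonds at the transition state?

The forecaster saw the structures, the bonds that change, the level, the medium and what was asked; it saw no number of the calculation. The step is a substitution of halide by an aryloxide. In the substrate, O7 carries the formal negative charge and stands on the ring carbon C2. The fused ring system also bears a cyano group and, on a ring nitrogen, a side chain with two ether oxygens. In bromomethane, C1 is bonded to Br4. O7-C1 forms and C1-Br4 breaks.

The forecaster reasoned that O7 would attack C1 from the side opposite Br4 in a single step. It expected the methyl carbon to pose little difficulty, because bromide is a good leaving group. The forecaster judged the nucleophile to be the weak part. It reasoned that the charge on O7 would spread into the two ring nitrogens and be drained further by the cyano group. The forecaster concluded that this anion should be much more stabilized than an ordinary phenoxide. The forecaster expected the electronic saddle point to lie above the separated reactants. It thought that bringing two molecules together at standard pressure would add a free energy cost on top. The forecaster reasoned that the stabilized anion would make the reaction only moderately exothermic. It expected a transition state fairly central to somewhat late, with C1-Br4 stretched and O7-C1 above its final length.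

Behind the coordinates and energies stands OrbMol v2, which is a neural network potential. Energies are gas-phase free energy (298 K, 1 atm, Grimme's treatment of low modes), measured from the isolated molecules, where nothing else is named. The step has a 22.1 kcal/mol barrier. The blind forecast of 15.0 kcal/mol for the barrier turned out 7.1 kcal/mol too low. The barrier rests on a single initial conformer.

Charges and Wiberg bond orders are those of GFN2-xTB. The transition state carries O7-C1 with a bond order of 0.44 at the saddle beside C1-Br4 with a bond order of 0.45. The ring carbon's bond to the oxygen stands as C2-O7 with a bond order of 1.34.

Now the distances. Bromomethane has C1-Br4 of length 1.96 Å at the start of the path, and the saddle point has C1-Br4 at 2.53 Å in the transition state. The forecast of 2.36 Å for C1-Br4 came out 0.17 Å too short. The product has O7-C1 of length 1.44 Å at the product end, and the saddle point has O7-C1 at 1.90 Å at the transition state. The forecast of 2.00 Å for O7-C1 turned out 0.10 Å too long. The potential stands in for ωB97M-V with def2-TZVPD.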